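Take the step as drawn, and look at what sits on its reacting atoms: `CS(=O)(=O)[C-:9]([N+:6](C)=[CH2:5])[C:8](C)=[O:1]>>CS(=O)(=O)[C:9]1=[C:8](C)[O:1][CH2:5][N:6]1C`. The step drawn here, read from left to right, is a ring closure of an acyl azomethine ylide to a 4-oxazoline. What hangs on C9? Three groups: a methylsulfonyl group, the nitrogen N6 and the carbonyl carbon C8, and C9 carries the formal minus charge. What about N6? It carries the formal plus charge and a methyl group, and it is doubly bonded to C5, a methylene end. C8 bears a methyl group and is doubly bonded to O1. Which bonds change? The new bond is C5-O1: the carbonyl oxygen closes onto the methylene end. N6-C5 drops to a single bond, C8-O1 drops to a single bond, and C9-C8 rises to a double bond. And what do you find in the product? A neutral five-membered ring of O1, C5, N6, C9 and C8, in which C5 now bears both oxygen and nitrogen. Electronic energies in the gas phase, barriers from the reactant at its lowest located minimum; both levels on geometries from B3LYP-D3(BJ)/def2-SVP. -2.2 kcal/mol: by so much this step's barrier moves from M06-2X/def2-TZVP, 3.5 kcal/mol, to ωB97M-V/def2-TZVP, 1.3 kcal/mol. In its class 55 steps are computed alike, median move -2.7 kcal/mol; the middle eight tenths reach from -2.9 kcal/mol to -2.1 kcal/mol: this step lies inside that span. The barrier at ωB97M-V/def2-TZVP of a next step computed alike is estimated by its barrier at M06-2X/def2-TZVP with the class's median added, give or take 0.6 kcal/mol: no fewer than eight of ten counted steps lay within the allowance. With nothing added this step's barriers at M06-2X/def2-TZVP and at ωB97M-V/def2-TZVP lie 2.2 kcal/mol apart; once the median is added the distance is 0.5 kcal/mol (the sum: 0.8 kcal/mol): within the allowance. This step belongs to the 55 steps counted.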